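What could the forecaster see, and what not? It saw the structures, the level, the medium and the two bonds that change, and it saw no number of the calculation. The reaction as drawn is `c1c(Cn2c3nc(-c4cn[nH]c4)c[n:6]c3nc2)cc2c(c1)nccc2.[CH3:2][Br:4]>>[n+:6]1([CH3:2])c2ncn(c2nc(c1)-c1cn[nH]c1)Cc1cc2cccnc2cc1.[Br-:4]`. N6-C2 forms and C2-Br4 breaks. The two reactants are neutral, and the products are a cation with a methyl group on N6 and a bromide anion.

The step is an SN2 attack on an alkyl halide by a pyridine-type nitrogen.

What could be reasoned from that much? The forecaster pictured N6 attacking C2 from the side opposite Br4. The forecaster reasoned that two neutral partners must pay for separating charge. It argued that this whole cost should fall on the barrier. The forecaster thought N6 a weaker nucleophile than a pyridine nitrogen because of the second ring nitrogen and the fused framework. It expected the imidazole nitrogen to offer a modest gain at most. The forecaster argued that the large polarisable ring system should spread positive charge and offset part of the cost. It assumed that contact with the bromomethane would lower the energy as well. The forecaster concluded that these opposed effects would set the barrier. It pictured a late transition state with the look of an ion pair. It expected C2-Br4 to be stretched beyond its normal length and N6-C2 to be fairly short.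

The first thing to be known is the height of the climb. OrbMol v2 (a neural network potential) produced energies and geometries. Energies are gas-phase electronic energy, counted from the isolated molecules, save where noted. The drawn step has a barrier that comes to 29.0 kcal/mol. The blind forecast of 26.0 kcal/mol for the barrier ended up 3.0 kcal/mol too low. A single starting conformer underlies the barrier.

Next, how far have the two bonds come at the transition state, and has charge moved between the partners? The charges and the Wiberg bond orders are from GFN2-xTB. The substrate has given up charge at the saddle point, and the bromomethane has taken up charge at the saddle point.

What of the new bond? In the product, the computation yields N6-C2 at 1.48 Å at the path's end. Beside that stands an N6-C2 distance of 1.87 Å at the saddle, with N6-C2 with a bond order of 0.48. The guess of 2.02 Å for N6-C2 was 0.15 Å too long.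

And the bond that breaks? The reactant has C2-Br4 at 1.94 Å at the reactant end. Next comes a C2-Br4 distance of 2.53 Å at the transition state, with C2-Br4 with a bond order of 0.42. The guess of 2.47 Å for C2-Br4 was 0.06 Å too short. The potential aims to copy ωB97M-V in def2-TZVPD.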